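In the reaction as drawn, `CC(C)O[C:2]1=[C:6](C)[CH2:9][N:5]=[N:1][CH2:3]1>>CC(C)O[C:2]([C:6](C)=[CH2:9])=[CH2:3].[N:1]#[N:5]`, an isopropoxy group sits on C2 through its oxygen and a methyl group sits on C6. The ring neighbours of these two carbons are the methylene carbons C3 and C9, and each of those is bonded to one nitrogen, C3 to N1 and C9 to N5. As drawn, from left to right, this step is a retro-Diels-Alder loss of dinitrogen from a 3,6-dihydropyridazine to a diene. The reactant `C[C:6]1=[C:2](OC(C)C)[CH2:3][N:1]=[N:5][CH2:9]1` is a single six-membered ring of four carbons and two nitrogens, with two double bonds in it, C2-C6 and N5-N1. Neither C2 nor C6 bears a hydrogen, C3 and C9 bear two each, and N1 and N5 bear none. The product side holds two separate molecules, the open-chain diene `[CH2:9]=[C:6](C)[C:2](=[CH2:3])OC(C)C` and dinitrogen `[N:1]#[N:5]`. C3-N1 breaks and C9-N5 breaks, and the ring opens at both nitrogens. N5-N1 goes from the double bond of the ring to the triple bond of dinitrogen. C3-C2 rises to a double bond, C6-C9 rises to a double bond, and C2-C6 drops to a single bond. C3 and C9 become the two methylene ends of the diene, and C2 and C6 become its two inner carbons. Each reaction energy is taken between the separate, relaxed molecules of the two sides; both levels are run on one set of geometries, from B3LYP-D3(BJ)/def2-SVP; the energies are electronic, in the gas phase. This step's reaction energy is -39.9 kcal/mol at M06-2X/def2-TZVP and -38.7 kcal/mol at ωB97M-V/def2-TZVP; the shift is +1.2 kcal/mol. For this class (345 counted steps), the shift has a median of +1.1 kcal/mol, eight of ten from +0.6 kcal/mol to +1.8 kcal/mol; this step, one of those counted, lies inside that span. Given a further step of the class, its reaction energy at M06-2X/def2-TZVP plus 1.1 kcal/mol stands for the one at ωB97M-V/def2-TZVP, usually to within 0.7 kcal/mol, as far as that span reaches from the median; the margin tells how well the one level can stand in for the other in this class, not how accurate either is. Worked on this step, -39.9 kcal/mol plus 1.1 kcal/mol makes -38.8 kcal/mol, against -38.7 kcal/mol at ωB97M-V/def2-TZVP; the difference, 0.1 kcal/mol, is inside the margin.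

How often such an estimate holds was counted on some computed cases of the class; for further cases it may hold less often.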